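`c1ccc([C:2]#[N+:4][N-:8][C:7](c2cccnc2)=[CH2:1])cc1`

I start with the groups on the reacting atoms. C2 carries a phenyl ring and is triple-bonded to N4. N4 holds the formal plus charge and N8 the formal minus charge. N8 is bonded to C7. C7 carries a pyridyl group and a double bond to C1, a methylene end. The chain runs C2, N4, N8, C7, C1: five atoms. The step as drawn is this: `c1ccc([C:2]#[N+:4][N-:8][C:7](c2cccnc2)=[CH2:1])cc1>>c1ccc([C:2]2=[N:4][N:8]=[C:7](c3cccnc3)[CH2:1]2)cc1`

As drawn, from left to right, this step is a 1,5-electrocyclisation of an N-vinyl nitrile imine.

I compare the two sides atom by atom. Nothing leaves and nothing joins from outside. The product carries no formal charges. It holds a five-membered ring with two nitrogens side by side. The phenyl ring stays on C2. The pyridyl group stays on C7. C1 has two hydrogens on both sides. I commit to that reading and turn to the bonds.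

One bond forms, C2-C1, and it joins the two ends of the chain. N8-C7 rises to a double bond. C7-C1 drops to a single bond. C2-N4 is drawn triple on the left and double on the right. That is my list of bonds to watch.

What stays open is where the energy peaks along the path and how high that peak stands. I want energies and bond orders next, and I fix the terms. Unless something else is named, an energy here is an electronic energy at B3LYP-D3(BJ)/def2-SVP in the gas phase, and a barrier is counted from the minimum at the reactant end of the path. Bond orders are Wiberg bond orders in the IAO basis.

My eye goes to C2 and C1, the two atoms that must bond. At 3% of the stretch of the path in which the bonds change the electronic energy at B3LYP-D3(BJ)/def2-SVP in the gas phase is 12.3 kcal/mol above the minimum at the reactant end of the path, with C2-C1 at 2.70 Å (bond order 0.12).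

Where does the transition state lie? The transition state lies at 31% of the stretch of the path in which the bonds change.

How far has the bond change come there? Judged by how far the bond change has come at the transition state, 26% (under 40% early, over 60% late), the transition state is early; the per cent of the stretch says where it lies on the way, which is another measure.

How high is that saddle point? The climb to it comes to a barrier of 16.0 kcal/mol in electronic energy above the minimum at the reactant end of the path at B3LYP-D3(BJ)/def2-SVP in the gas phase. Beside that stands a barrier of 12.8 kcal/mol in electronic energy above the minimum at the reactant end of the path at ωB97M-V/def2-TZVP//B3LYP-D3(BJ)/def2-SVP in the gas phase.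

I note both heights and move on along the path. At which point is C2-C1 halfway through its change? C2-C1 is half changed at 49% of the stretch of the path in which the bonds change.

Along the path the bonds change in one stage.

I stay with C2 and C1 and go to the closing part of the stretch. At 96% of the stretch of the path in which the bonds change the electronic energy at B3LYP-D3(BJ)/def2-SVP in the gas phase is 22.0 kcal/mol below the minimum at the reactant end of the path, with C2-C1 at 1.68 Å (bond order 0.95). At 96% of that stretch the path is not yet at its end: the energy there lies 19.9 kcal/mol above the minimum at the product end of the path. I close on a reaction energy in electronic energy between the minima at the two ends of the path at B3LYP-D3(BJ)/def2-SVP in the gas phase that comes to -41.9 kcal/mol. This step's reaction energy is better taken from ωB97M-V/def2-TZVP, which on the same geometries gives -52.2 kcal/mol.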